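Look at `CC(=O)/[CH:6]=[CH:9]/[O:4][CH2:5]/[CH:1]=[CH:8]\C` and read off what sits where. C6 carries an acetyl group and is double-bonded to C9, which hangs on the ether oxygen O4. O4 is tied to the methylene C5, and C5 is bonded to C1. C1 is double-bonded to C8, which carries a methyl group, cis across that double bond. What has to happen to reach `CC(=O)[C@H:6]([C@H:8](C)[CH:1]=[CH2:5])[CH:9]=[O:4]`? C6-C8 forms and O4-C5 breaks. C9-O4 rises to a double bond, and so does C5-C1. C6-C9 drops to a single bond, and C1-C8 drops to a single bond as well. The six reacting atoms form a ring at the transition state, in a chair shape, with the acetyl carbonyl group s-cis to the C6-C9 double bond.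

What would you say about the height of the climb from the drawings alone? The forecaster reasoned that the acetyl group on C6 should stabilise the charge building there at the transition state. It thought that conjugation of the ether oxygen with the enone would stabilise the starting molecule and offset a part of that help. The cis methyl group was expected to sit pseudo-axial in the chair and to add a small cost. The forecaster concluded that the barrier should lie somewhat below that of an unsubstituted allyl vinyl ether. For the reaction energy, the forecaster argued that trading the ether for a carbonyl group and a new carbon-carbon bond should release energy, and that the lost conjugation of the reactant would trim the release.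

Now you need a convention: the level is ωB97M-V/def2-TZVP//B3LYP-D3(BJ)/def2-SVP in the gas phase and the energies are given in electronic energy, unless something else is named; a barrier is counted from the reactant at its lowest located minimum. For this saddle point the calculation gives a barrier of 32.6 kcal/mol in electronic energy above the reactant at its lowest located minimum at ωB97M-V/def2-TZVP//B3LYP-D3(BJ)/def2-SVP in the gas phase. On the height, the blind forecast of 27.0 kcal/mol for the barrier in electronic energy above the reactant at its lowest located minimum at ωB97M-V/def2-TZVP//B3LYP-D3(BJ)/def2-SVP in the gas phase came out 5.6 kcal/mol too low. Across the whole step you find a reaction energy of -10.2 kcal/mol in electronic energy between the separate, relaxed molecules of the two sides at ωB97M-V/def2-TZVP//B3LYP-D3(BJ)/def2-SVP in the gas phase. The blind forecast of -15.0 kcal/mol for the reaction energy in electronic energy between the separate, relaxed molecules of the two sides at ωB97M-V/def2-TZVP//B3LYP-D3(BJ)/def2-SVP in the gas phase came out 4.8 kcal/mol too low.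

From where else can you count? The path itself ends in a minimum, and from it you get a barrier of 32.0 kcal/mol in electronic energy above the minimum at the reactant end of the path at ωB97M-V/def2-TZVP//B3LYP-D3(BJ)/def2-SVP in the gas phase.

What do other levels make of the same geometries? Side by side, the barrier in electronic energy above the reactant at its lowest located minimum in the gas phase, always with the saddle point and the minima on both sides as optimised at B3LYP-D3(BJ)/def2-SVP, comes to 26.4 kcal/mol at B3LYP-D3(BJ)/def2-SVP, 30.7 kcal/mol at B3LYP/6-31G(d), 32.5 kcal/mol at M06-2X/6-311+G(d,p), 30.2 kcal/mol at PBE0-D3(BJ)/def2-SVP and 32.6 kcal/mol at ωB97M-V/def2-TZVP. Against the geometry's own level, going from B3LYP-D3(BJ)/def2-SVP to PBE0-D3(BJ)/def2-SVP//B3LYP-D3(BJ)/def2-SVP, in electronic energy in the gas phase, raises the barrier, counted from the reactant at its lowest located minimum, by 3.8 kcal/mol. Likewise, going from B3LYP-D3(BJ)/def2-SVP to B3LYP/6-31G(d)//B3LYP-D3(BJ)/def2-SVP, in electronic energy in the gas phase, raises the barrier, counted from the reactant at its lowest located minimum, by 4.3 kcal/mol. And going from B3LYP-D3(BJ)/def2-SVP to M06-2X/6-311+G(d,p)//B3LYP-D3(BJ)/def2-SVP, in electronic energy in the gas phase, raises the barrier, counted from the reactant at its lowest located minimum, by 6.1 kcal/mol.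

What about a solvent model? For acetonitrile, going from the gas phase to the SMD (solvation model based on density) continuum model of acetonitrile at B3LYP-D3(BJ)/def2-SVP, in electronic energy, moves the barrier, counted from the reactant at its lowest located minimum, by 0.3 kcal/mol, which counts as about the same. For toluene, going from the gas phase to the SMD (solvation model based on density) continuum model of toluene at B3LYP-D3(BJ)/def2-SVP, in electronic energy, moves the barrier, counted from the reactant at its lowest located minimum, by 0.2 kcal/mol, which counts as about the same.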